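I begin with the frontier orbitals of the two molecules in front of me. Partner A is `[CH2:9]=[N+:2]([O-:8])CC(=O)OC`, which bears N2, O8 and C9, and partner B is `[CH2:1]=[N:7]C1CC1`, which bears C1 and N7. Partner A has the HOMO of partner A at -6.1 eV at B3LYP-D3(BJ)/def2-SVP and the LUMO of partner A at -0.7 eV at B3LYP-D3(BJ)/def2-SVP. Partner B has the HOMO of partner B at -7.0 eV at B3LYP-D3(BJ)/def2-SVP and the LUMO of partner B at -0.3 eV at B3LYP-D3(BJ)/def2-SVP. I pair each HOMO with the LUMO of the other molecule. The gap from the HOMO of partner B to the LUMO of partner A at B3LYP-D3(BJ)/def2-SVP, 6.3 eV, is larger than the gap from the HOMO of partner A to the LUMO of partner B at B3LYP-D3(BJ)/def2-SVP, 5.8 eV. I keep that in mind and turn to the drawing.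

The reaction is `COC(=O)C[N+:2](=[CH2:9])[O-:8].C1CC1[N:7]=[CH2:1]>>COC(=O)C[N:2]1[CH2:9][N:7](C2CC2)[CH2:1][O:8]1`. As drawn, from left to right, this step is a 1,3-dipolar cycloaddition of a nitrone to an imine.

Now I read the structures. Two bonds form: C9-N7 and O8-C1. C9-N2 drops to a single bond. N7-C1 drops to a single bond. N2-O8 is drawn single on both sides. On the left, N2 has a formal positive charge and O8 a formal negative charge. On the right, both are neutral. The product holds a ring of five atoms: N2, C9, N7, C1 and O8, in that sequence around the ring. Next, the groups. N2 carries a methylene group bearing the ester group. N7 carries the cyclopropyl group. C9 and C1 are bare methylene ends.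

That leaves me with questions. How many stages does the path have? What does the saddle point look like? How high is the climb? Where does the step end?

I take the path. Along the path the bonds change in one stage. At the transition state the reacting atoms form a ring of five atoms, and the arrangement is endo.

How long are the new bonds there? The saddle point shows lengths of 1.97 Å for C9-N7 and 2.13 Å for O8-C1 at the transition state. I set these beside C9-N7 measuring 1.47 Å at the product end of the path and O8-C1 measuring 1.44 Å.

Lengths alone leave me short, so I need a second measure. Bond orders are Wiberg bond orders in the IAO basis and charges are IAO charges, at B3LYP-D3(BJ)/def2-SVP. How far has each new bond come? I read a bond order of 0.43 for C9-N7 at the transition state and a bond order of 0.34 for O8-C1. C9-N7 stands at 44% of its change in bond order, and O8-C1 stands at 34% of its change in bond order. On average the two forming bonds stand at 39% of their change in bond order. Now the bonds of the starting skeletons. Here I find a bond order of 1.36 for C9-N2, a bond order of 1.57 for N7-C1 and a bond order of 1.14 for N2-O8. Where does this saddle point lie between the two ends? This is an early transition state.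

Back to my orbital pairing: what happens to the charges on the reacting atoms? For partner A, I place a charge of -0.24 e on C9 at the reactant end of the path beside a charge of -0.11 e on C9 at the transition state. For partner B, I place a charge of -0.10 e on C1 at the reactant end of the path beside a charge of -0.09 e on C1 at the transition state.

Now the energies. The setting, unless another is named: electronic energy, ωB97M-V/def2-TZVP//B3LYP-D3(BJ)/def2-SVP, the gas phase, with a barrier measured from the separated molecules. For the climb, the calculation gives a barrier of 8.1 kcal/mol above the separated molecules, in electronic energy at ωB97M-V/def2-TZVP//B3LYP-D3(BJ)/def2-SVP in the gas phase. The step ends with a -28.8 kcal/mol reaction energy between the separate, relaxed molecules of the two sides, in electronic energy at ωB97M-V/def2-TZVP//B3LYP-D3(BJ)/def2-SVP in the gas phase.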